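In the reaction `O=C([C@H]1C[C@H:9]2[CH:1]=[CH:7][C@@H:4]1[N:6]=[N:5]2)C(F)(F)F>>O=C([C@H]1C[CH:9]=[CH:1][CH:7]=[CH:4]1)C(F)(F)F.[N:5]#[N:6]`, the bridgehead carbons C4 and C9 each carry one nitrogen of an azo bridge: N6 on C4 and N5 on C9. C4 and C9 are also linked through the alkene carbons C7 and C1, and through a saturated two-carbon bridge. On that bridge, the ring carbon next to C4 bears the trifluoroacetyl group, and the methylene group stands next to C9. The bonds C9-N5 and N6-C4 break, giving the ring product and dinitrogen. In the drawing, C9-C1 and C4-C7 rise to double bonds, C7-C1 drops to a single bond, and N5-N6 rises to a triple bond.

The step drawn here, read from left to right, is a retro-Diels-Alder loss of dinitrogen from the bridged adduct of an azine and an alkene or allene.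

The forecaster reasoned that the C1-C7 double bond would supply the third electron pair for a concerted departure of the azo bridge. It reasoned that a saturated analogue would have to fragment through diradicals and should face a much higher barrier. The forecaster judged that the trifluoroacetyl group should perturb the barrier only slightly. On the energy of the whole step, the forecaster reasoned that forming dinitrogen, gaining two carbon-carbon pi bonds and conjugating the diene would all pull the same way. It expected a strongly negative reaction energy.

The setting, unless another is named: electronic energy, ωB97M-V/def2-TZVP//B3LYP-D3(BJ)/def2-SVP, the gas phase, with a barrier measured from the reactant at its lowest located minimum.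

The calculation finds a barrier of 10.1 kcal/mol at ωB97M-V/def2-TZVP//B3LYP-D3(BJ)/def2-SVP in the gas phase, in electronic energy, above the reactant at its lowest located minimum. The blind forecast of 24.0 kcal/mol for the barrier in electronic energy above the reactant at its lowest located minimum at ωB97M-V/def2-TZVP//B3LYP-D3(BJ)/def2-SVP in the gas phase proved 13.9 kcal/mol too high.

Zero-point energy is the vibrational energy that a molecule keeps even in its lowest vibrational state. With that term included, the step shows a barrier of 8.3 kcal/mol at ωB97M-V/def2-TZVP//B3LYP-D3(BJ)/def2-SVP in the gas phase, in electronic energy with zero-point energy, above the reactant at its lowest located minimum. Enthalpy gives a barrier of 8.6 kcal/mol at ωB97M-V/def2-TZVP//B3LYP-D3(BJ)/def2-SVP in the gas phase, in enthalpy, above the reactant at its lowest located minimum. Free energy comes next, with a barrier of 7.8 kcal/mol at ωB97M-V/def2-TZVP//B3LYP-D3(BJ)/def2-SVP in the gas phase, in free energy (harmonic, 1 M), above the reactant at its lowest located minimum. The treatment of the low modes leads to a barrier of 8.0 kcal/mol at ωB97M-V/def2-TZVP//B3LYP-D3(BJ)/def2-SVP in the gas phase, in free energy (low modes after Grimme, 1 M), above the reactant at its lowest located minimum.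

The level of theory is the next thing to vary, on unchanged geometries. On the geometries optimised at B3LYP-D3(BJ)/def2-SVP, the saddle point's and those of the minima on both sides, the barrier in electronic energy above the reactant at its lowest located minimum in the gas phase comes to 6.7 kcal/mol at B3LYP-D3(BJ)/def2-SVP, 9.7 kcal/mol at M06-2X/6-31G(d), 9.0 kcal/mol at M06-2X/def2-TZVP, 10.3 kcal/mol at ωB97X-D/6-311+G(d,p) and 10.1 kcal/mol at ωB97M-V/def2-TZVP.

Solvent comes last among the variations. At B3LYP-D3(BJ)/def2-SVP, in electronic energy, the SMD (solvation model based on density) continuum model of acetonitrile in place of the gas phase raises the barrier, counted from the reactant at its lowest located minimum, by 2.1 kcal/mol.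

The step ends with a -39.2 kcal/mol reaction energy at ωB97M-V/def2-TZVP//B3LYP-D3(BJ)/def2-SVP in the gas phase, in electronic energy, between the minima at the two ends of the path. The blind forecast of -52.0 kcal/mol for the reaction energy in electronic energy between the separate, relaxed molecules of the two sides at ωB97M-V/def2-TZVP//B3LYP-D3(BJ)/def2-SVP in the gas phase proved 14.2 kcal/mol too low.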